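`c1cc[n:3]cc1.C[C:7]1(C(F)(F)F)[O:5][O:9]1`

N3 is the ring nitrogen of pyridine, bonded to two ring carbons and bearing no substituent, while O5 and O9 are bonded to each other and each to C7, which also carries a methyl group and a trifluoromethyl group: `c1cc[n:3]cc1.C[C:7]1(C(F)(F)F)[O:5][O:9]1>>c1cc[n+:3]([O-:5])cc1.C[C:7](C(F)(F)F)=[O:9]`. The step drawn here, read from left to right, is an oxidation of a pyridine at nitrogen to its N-oxide by a dioxirane. Pyridine is a neutral six-membered ring of five carbons and one nitrogen. The dioxirane is a three-membered ring of one carbon and two oxygens. On the product side stands pyridine N-oxide, in which N3 is drawn with a formal positive charge and O5, bonded to N3 alone, with a formal negative charge; these two charges cancel, and the molecule is neutral overall. The second product is a neutral ketone, trifluoroacetone, with C7 as its carbonyl carbon and O9 as its carbonyl oxygen. The new bond is N3-O5. O5 passes from the dioxirane to the pyridine nitrogen: O5-O9 breaks, O5-C7 breaks, and the ring of the dioxirane is gone. O9-C7 rises to a double bond. The two levels differ in how the energy is computed, not in the structures: the geometries are those of B3LYP-D3(BJ)/def2-SVP; the energies are electronic, in the gas phase; each reaction energy is taken between the separate, relaxed molecules of the two sides. This step's reaction energy reads -34.4 kcal/mol at B3LYP-D3(BJ)/def2-SVP and -28.0 kcal/mol at ωB97M-V/def2-TZVP: a shift of +6.4 kcal/mol. Within the class, over 36 counted steps, the shift has its median at +6.8 kcal/mol; +6.2 kcal/mol to +7.7 kcal/mol holds eight of ten; this step, one of those counted, lies inside that span. For a further step of this class, add 6.8 kcal/mol to its reaction energy at B3LYP-D3(BJ)/def2-SVP to estimate the one at ωB97M-V/def2-TZVP; 0.9 kcal/mol is the margin (how far that span reaches from its median); such a margin covers the move from one level to the other and says nothing of the error left at the second. This step by the rule: -34.4 kcal/mol plus 6.8 kcal/mol comes to -27.6 kcal/mol, against -28.0 kcal/mol at ωB97M-V/def2-TZVP; the two values lie 0.4 kcal/mol apart, inside the margin; if the 6.8 kcal/mol is left out, the gap comes to 6.4 kcal/mol.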